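The labelled reaction `Br[C:3]([CH:2]=[CH2:9])=[CH2:5].COC(=O)[C:8](SC)=[CH2:1]>>COC(=O)[C@@:8]1(SC)[CH2:9][CH:2]=[C:3](Br)[CH2:5][CH2:1]1` puts a bromine on C3 of the diene, beside its methylene end C5, while C8 of the other partner carries a methoxycarbonyl group and a methylthio group beside its methylene end C1. The step drawn here, read from left to right, is a Diels-Alder reaction. Two bonds form, C9-C8 and C5-C1, and they close a ring of six atoms. C2-C3 rises to a double bond, while C9-C2, C3-C5 and C8-C1 each drop to a single bond.

From these structures one would expect the ester group on C8 to speed the addition. The forecaster reasoned that the quaternary centre growing at C8 and the sulfur substituent should cost more than that activation gives. It expected a barrier above that of an unhindered acrylate. The forecaster reasoned that converting two pi bonds into two new single bonds should release a great deal of energy. It expected that gain to be tempered by the substitution around C8 and by the lost conjugation of the ester and of the bromoalkene. The forecaster expected a strongly exothermic reaction short of the maximum.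

The level is ωB97M-V/def2-TZVP//B3LYP-D3(BJ)/def2-SVP in the gas phase and the energies are given in electronic energy, unless something else is named; a barrier is counted from the separated molecules. The calculation finds a 19.9 kcal/mol barrier in electronic energy above the separated molecules at ωB97M-V/def2-TZVP//B3LYP-D3(BJ)/def2-SVP in the gas phase. The blind forecast of 23.0 kcal/mol for the barrier in electronic energy above the separated molecules at ωB97M-V/def2-TZVP//B3LYP-D3(BJ)/def2-SVP in the gas phase came out 3.1 kcal/mol too high.

This one saddle point carries several barriers. The next kind of energy brings a 21.3 kcal/mol barrier in electronic energy with zero-point energy above the separated molecules at ωB97M-V/def2-TZVP//B3LYP-D3(BJ)/def2-SVP in the gas phase. The enthalpy of activation is the difference in enthalpy between the saddle point and the separated molecules, which takes in the zero-point energy, the thermal energy and the pressure-volume term. For this quantity the saddle point stands at a 20.9 kcal/mol barrier in enthalpy above the separated molecules at ωB97M-V/def2-TZVP//B3LYP-D3(BJ)/def2-SVP in the gas phase. Free energy then comes in as a 34.3 kcal/mol barrier in free energy (harmonic, 1 atm) above the separated molecules at ωB97M-V/def2-TZVP//B3LYP-D3(BJ)/def2-SVP in the gas phase. Going from electronic energy to free energy (harmonic, 1 atm) at B3LYP-D3(BJ)/def2-SVP in the gas phase raises the barrier, counted from the separated molecules, by 14.4 kcal/mol. The treatment of the low modes gives a 35.2 kcal/mol barrier in free energy (low modes after Grimme, 1 atm) above the separated molecules at ωB97M-V/def2-TZVP//B3LYP-D3(BJ)/def2-SVP in the gas phase. The other standard state, with harmonic modes, gives a 32.4 kcal/mol barrier in free energy (harmonic, 1 M) above the separated molecules at ωB97M-V/def2-TZVP//B3LYP-D3(BJ)/def2-SVP in the gas phase. That same state with the Grimme treatment has a 33.3 kcal/mol barrier in free energy (low modes after Grimme, 1 M) above the separated molecules at ωB97M-V/def2-TZVP//B3LYP-D3(BJ)/def2-SVP in the gas phase.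

The level of theory is the remaining question for the barrier. On the geometries optimised at B3LYP-D3(BJ)/def2-SVP, the saddle point's and those of the minima on both sides, the barrier in electronic energy above the separated molecules in the gas phase comes to 10.8 kcal/mol at B3LYP-D3(BJ)/def2-SVP, 21.1 kcal/mol at B3LYP/6-31G(d), 19.1 kcal/mol at ωB97X-D/def2-TZVP and 19.9 kcal/mol at ωB97M-V/def2-TZVP. Going from B3LYP-D3(BJ)/def2-SVP to B3LYP/6-31G(d)//B3LYP-D3(BJ)/def2-SVP, in electronic energy in the gas phase, raises the barrier, counted from the separated molecules, by 10.3 kcal/mol. In the same way, going from B3LYP-D3(BJ)/def2-SVP to ωB97X-D/def2-TZVP//B3LYP-D3(BJ)/def2-SVP, in electronic energy in the gas phase, raises the barrier, counted from the separated molecules, by 8.3 kcal/mol.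

The step ends at the ring `COC(=O)[C@@]1(SC)CC=C(Br)CC1`. The path shows a -32.3 kcal/mol reaction energy in electronic energy between the minima at the two ends of the path at B3LYP-D3(BJ)/def2-SVP in the gas phase. The step has a -35.2 kcal/mol reaction energy in electronic energy between the minima at the two ends of the path at ωB97M-V/def2-TZVP//B3LYP-D3(BJ)/def2-SVP in the gas phase. The two sides show a -48.2 kcal/mol reaction energy in electronic energy between the separate, relaxed molecules of the two sides at ωB97M-V/def2-TZVP//B3LYP-D3(BJ)/def2-SVP in the gas phase. The blind forecast of -37.0 kcal/mol for the reaction energy in electronic energy between the separate, relaxed molecules of the two sides at ωB97M-V/def2-TZVP//B3LYP-D3(BJ)/def2-SVP in the gas phase came out 11.2 kcal/mol too high.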